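The question is how high the barrier of the step `CC(C)(C)O[C@:8](Oc1ccccc1)([N@H+:2](CCCc1ccccc1)[C@H]1CCc2cc(Br)sc2CC1)[O-:1].[nH:10]1cccc[c:7]1=[O:4]>>[N:2]([C@:8](Oc1ccccc1)([OH:1])OC(C)(C)C)([C@H]1CCc2c(CC1)sc(c2)Br)CCCc1ccccc1.c1[n:10][c:7]([OH:4])ccc1` lies and how long the bonds N2-H2 and H2-O4 are at its transition state. The forecaster saw the structures, the bonds that change, the level, the medium and what was asked, and it saw no number of the calculation. The drawing shows a proton relay via 2-pyridone that turns a zwitterionic tetrahedral adduct into the neutral form.

Begin with the drawing. C8 carries a tert-butoxy group, a phenoxy group, O1 and N2. O1 bears the formal negative charge and N2 the formal positive charge. N2 also bears H2, a phenylpropyl chain and a ring fused to a brominated thiophene. In the pyridone, H10 is bonded to N10, and O4 is bonded to C7. Two bonds form, O1-H10 and H2-O4, and two break, N2-H2 and N10-H10. No bond between heavy atoms forms or breaks as drawn. In the products, the former H10 is bonded to O1 and the former H2 is bonded to O4, and neither partner bears a formal charge.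

The forecaster reasoned that neutralising separated charges on nearby atoms should be strongly downhill. It expected O1 to be a very strong base and H10 to be drawn towards it in the reactants or soon beyond them. That should leave a fragment like the pyridone anion, with O4 quite basic towards the acidic H2. The remaining barrier should belong mainly to H2 moving from N2 to O4. The forecaster judged the height of that barrier from the strong driving force and from the contact between the partners. It reasoned that the driving force should make the transition state early with respect to H2. It expected N2-H2 to be stretched moderately and the H2-O4 contact to be somewhat longer than that bond.

Now for the answer. A neural network potential named OrbMol v2 provided energies and geometries. Numbers mean gas-phase electronic energy, measured from the reactant-side minimum, save where noted; at the start of the path the molecules lie together as a single complex.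

What is the barrier? The computation returns a 7.0 kcal/mol barrier. The blind guess of 3.0 kcal/mol for the barrier was 4.0 kcal/mol too low. The path started from a single starting conformer.

The geometry comes next, one proton at a time, and bond orders are Wiberg's, from GFN2-xTB. Consider H10. The reactants have an N10-H10 length of 1.05 Å at the path's start, and the saddle point has N10-H10 measuring 1.56 Å at the saddle. On the oxygen side of this proton, the saddle point shows O1-H10 measuring 1.04 Å in the transition structure, and the products show O1-H10 at 0.99 Å at the end of the path. The two bonds of H10 in the transition structure carry a bond order of 0.68 for O1-H10 in the transition state and a bond order of 0.17 for N10-H10.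

The two carbon-oxygen bonds to ask about are C8-O1 and O4-C7. The optimised saddle point gives them a bond order of 1.06 for C8-O1 and a bond order of 1.30 for O4-C7.

The remaining proton is H2. Its two bonds at the saddle point carry a bond order of 0.51 for N2-H2 and a bond order of 0.37 for H2-O4. On the nitrogen side, the reactants have N2-H2 of length 1.04 Å at the path's start, and the saddle point has N2-H2 of length 1.22 Å at the saddle. The guess of 1.22 Å for N2-H2 turned out right to the printed digit.

On the new bond to O4, the products have H2-O4 at 1.00 Å at the end of the path, and the saddle point has H2-O4 of length 1.30 Å in the transition state. The forecast of 1.30 Å for H2-O4 turned out right to the printed digit. The potential was trained to match ωB97M-V in def2-TZVPD. To match DFT on steps of this kind, the energy of the saddle point was lowered by three tenths of a kcal/mol.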